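How high is the barrier for this step, and what number does each level of theory give for it?

Good question, and the place to begin is the drawing: `CC[C:3]#[C:7][CH2:8][O:2][S@@:6](=O)CC>>CC[C:3](=[C:7]=[CH2:8])[S@:6](=O)(CC)=[O:2]`. On the left, C3 and C7 are the two ends of a carbon-carbon triple bond, and C3 carries an ethyl group. C7 is joined to C8, a methylene carbon, and C8 carries O2. O2 links to S6, which also bears an ethyl group and a terminal oxygen. On the right, S6 is bonded to C3 and holds two oxygens and its ethyl group, while C3, C7 and C8 make a chain of two double bonds that ends in a methylene group.

As drawn, from left to right, this step is a [2,3] rearrangement of a propargyl sulfinate to an allenyl sulfone.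

Reading the two sides against each other, C3-S6 forms and C8-O2 breaks. C3-C7 drops to a double bond, C7-C8 rises to a double bond, and O2-S6 rises to a double bond. At the saddle point, the reacting atoms C3, C7, C8, O2 and S6 form a ring of five atoms. That saddle point and the minima on both sides were optimised at B3LYP-D3(BJ)/def2-SVP. Every other level here is a single point on those structures.

Two questions are open. How high does the saddle point stand above the reactant? And what does each further level give for that same saddle point?

Unless something else is named, an energy here is an electronic energy at B3LYP-D3(BJ)/def2-SVP in the gas phase, and a barrier is counted from the reactant at its lowest located minimum. The geometry's own level gives a 34.4 kcal/mol barrier in electronic energy above the reactant at its lowest located minimum at B3LYP-D3(BJ)/def2-SVP in the gas phase. For the whole step from reactant to product, the calculation yields a 0.2 kcal/mol reaction energy in electronic energy between the reactant and the product, each at its lowest located minimum at B3LYP-D3(BJ)/def2-SVP in the gas phase.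

On the same structures, the computed result for the saddle point is also available as a 34.1 kcal/mol barrier in electronic energy above the reactant at its lowest located minimum at B3LYP/6-31G(d)//B3LYP-D3(BJ)/def2-SVP in the gas phase. From reactant to product, the step comes out with a -0.6 kcal/mol reaction energy in electronic energy between the reactant and the product, each at its lowest located minimum at B3LYP/6-31G(d)//B3LYP-D3(BJ)/def2-SVP in the gas phase. Going from B3LYP-D3(BJ)/def2-SVP to B3LYP/6-31G(d)//B3LYP-D3(BJ)/def2-SVP, in electronic energy in the gas phase, moves the barrier, counted from the reactant at its lowest located minimum, by 0.3 kcal/mol, which counts as about the same.

For the saddle point, single points on those structures also show a 34.4 kcal/mol barrier in electronic energy above the reactant at its lowest located minimum at ωB97M-V/def2-TZVP//B3LYP-D3(BJ)/def2-SVP in the gas phase. The two minima on either side of it are separated by a -11.3 kcal/mol reaction energy in electronic energy between the reactant and the product, each at its lowest located minimum at ωB97M-V/def2-TZVP//B3LYP-D3(BJ)/def2-SVP in the gas phase. Going from B3LYP-D3(BJ)/def2-SVP to ωB97M-V/def2-TZVP//B3LYP-D3(BJ)/def2-SVP, in electronic energy in the gas phase, moves the barrier, counted from the reactant at its lowest located minimum, by 0.0 kcal/mol, which counts as about the same.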